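Note to self, starting at the reactant end of the path, where no bond has started to change yet: the species there is `C=CC(=[OH+])C(=C)C(F)F`, and the whole step, with labels on the reacting atoms, is `[OH+]=C([CH:8]=[CH2:2])[C:4](C(F)F)=[CH2:3]>>OC1=[C:4](C(F)F)[CH2:3][CH2:2][CH+:8]1`. The step drawn here, read from left to right, is a Nazarov cyclisation.

Reading the reactant: it is a protonated divinyl ketone. The central carbon carries no label. It bears an oxygen that holds one hydrogen and the formal positive charge, and it bears two alkene arms. One arm is a plain vinyl group: C8 sits on the central carbon, carries one hydrogen, and is doubly bonded to C2, a terminal methylene. The other arm is substituted: C4 sits on the central carbon, is doubly bonded to C3, also a terminal methylene, and carries a difluoromethyl group. So C4 has no hydrogen, and among C2, C3, C4 and C8 that group is the one substituent. The hydroxyl oxygen stands on the carbon between C4 and C8, next to both arms. Tracing the carbon chain gives C2, C8, the central carbon, C4, C3, with the two methylene ends at its termini, so joining those ends closes a ring.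

Now the bonds. C2-C3 forms, and this new bond links the two methylene ends. It is the one bond formed in this step, and no bond breaks outright. C2-C8 drops to a single bond. C4-C3 drops to a single bond, as does the bond from the central carbon to the oxygen, and the bond from the central carbon to C4 rises to a double bond.

The product is `OC1=[C:4](C(F)F)[CH2:3][CH2:2][CH+:8]1`, drawn as a five-membered carbocycle. Going round it: the carbon with the hydroxyl group, C4, C3, C2, C8, and back. C2 and C3 are now ring methylenes. C8 keeps its one hydrogen and carries the formal positive charge, which the oxygen has given up in the drawing, so the hydroxyl group is drawn neutral. C4 keeps the difluoromethyl group. The ring's one drawn double bond lies between the carbon with the hydroxyl group and the carbon with the difluoromethyl group.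

Next question: where between these two structures does the saddle point stand?

At B3LYP-D3(BJ)/def2-SVP in the gas phase: electronic energies, counted from the minimum at the reactant end of the path; a bond's progress is the share made of its change in Wiberg bond order between the path's two ends. 20.6 kcal/mol is the barrier, -2.9 kcal/mol the reaction energy. The saddle point has C2-C3 at 2.07 Å (bond order 0.46). The 34 steps of its class, computed alike, have a median of 45% for how far the forming bond has come at the saddle point, and eight of ten lie between 36% and 51%; here it is 44%: this step lies inside that span. Halved at the median of their reaction energies, -2.8 kcal/mol, these steps show a median of 38% at the saddle points of the half with the lower reaction energies and of 48% in the other half: in this class the bonds have come less far at the saddle points of the steps with the lower reaction energies; this step is of the half with the lower reaction energies. Beside two other classes computed alike, from the most downhill on, each with its median reaction energy and the median of how far the bonds have come at its saddle points: 196 steps of the kind a retro-Diels-Alder loss of dinitrogen from the bicyclic adduct of an azine and an alkene: -35.2 kcal/mol, 39%; 36 steps of the kind a transfer of two hydrogens from an amine borane to an imine: -19.1 kcal/mol, 38%; this step's own class, 34 steps: -2.8 kcal/mol, 45%.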